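The reaction as drawn is `CCC[C@H:2](C(C)C)[C:6](=O)[CH:1]=[N+:8]=[N-:9]>>CCC[C@H:2](C(C)C)[CH:1]=[C:6]=O.[N:8]#[N:9]`.

As drawn, from left to right, this step is a Wolff rearrangement.

Which groups sit on the reacting atoms? C2 is a stereocentre carrying one hydrogen, a propyl chain and an isopropyl group, and its fourth bond runs to C6. C6 is a carbonyl carbon, bonded to its oxygen by a double bond and to C2 and C1 by single bonds. C1 bears one hydrogen and is the carbon of the diazo group.

How is the diazo group drawn? C1 is double-bonded to N8, and N8 is double-bonded to N9. N8 carries a formal positive charge and N9 a formal negative charge. The reactant `CCC[C@@H](C(=O)C=[N+]=[N-])C(C)C` is an alpha-diazo ketone, with a branched alkyl group on its carbonyl carbon.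

Which bonds are lost? There are two. C2-C6, the link between the stereocentre and the carbonyl carbon, breaks. C1-N8, the link between the diazo carbon and the nitrogen chain, breaks as well.

Which bond is new? There is one: C2-C1 forms, joining the stereocentre to the former diazo carbon.

Which bonds change their order? C6-C1 rises to a double bond, and N8-N9 rises to a triple bond.

What stays as drawn? The propyl chain, the isopropyl group and the hydrogens on C2 and C1 keep their bonds in both structures.

What comes out? Two molecules form: the ketene `CCC[C@@H:2]([CH:1]=[C:6]=O)C(C)C` and dinitrogen, `N#N`. In the ketene, C1 bears C2, its hydrogen and the double bond to C6, while C6 bears that double bond and its oxygen. The formal charges are gone. At the stereocentre, C1 stands where C6 stood in the drawing, with the same arrangement of the other three groups.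

Both barriers count from the reactant at its lowest located minimum, at B3LYP-D3(BJ)/def2-SVP, with geometries and harmonic frequencies of that level, as an ideal gas at 298.15 K and 1 atm; in this class one molecule passes through the saddle point.

A Gibbs free energy of activation adds to the electronic barrier the changes in zero-point energy, thermal enthalpy and, times minus the temperature, entropy.

In electronic energy 41.9 kcal/mol, in free energy 37.4 kcal/mol: this reaction's correction comes to -4.5 kcal/mol.

By itself the entropy term is -1.5 kcal/mol: on one molecule's way to the saddle point, translation and nearly all rotation stay as they were.

In the 104 reactions counted for this class the median correction is -4.9 kcal/mol, four in five from -5.6 kcal/mol to -3.6 kcal/mol; here it lies inside that range.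

For a further reaction of the class: its electronic barrier less 4.9 kcal/mol, margin 1.3 kcal/mol: enough in at least four of five counted reactions.

Here: 41.9 kcal/mol less 4.9 kcal/mol leaves 37.0 kcal/mol, against 37.4 kcal/mol computed: 0.4 kcal/mol apart, inside the margin. B3LYP-D3(BJ)/def2-SVP puts this step's electronic barrier too high: on the same geometries ωB97M-V/def2-TZVP gives 31.6 kcal/mol.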